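`C[C:7](c1ccccc1)=[N+:3]=[N-:9].N#C[C:6]#[CH:8]>>C[C@:7]1(c2ccccc2)[N:3]=[N:9][CH:8]=[C:6]1C#N`

`COC(=O)[C:7](C)=[N+:3]=[N-:9].N#C[C:6]#[CH:8]>>COC(=O)[C@:7]1(C)[N:3]=[N:9][CH:8]=[C:6]1C#N`

The pair shown is made of two reactions of a single class: from left to right as drawn, a 1,3-dipolar cycloaddition of a diazo compound to an alkyne each time.

Same in both the phenyl member and the methoxycarbonyl member: the alkyne on the left-hand side, C6 triple-bonded to C8, with a cyano group on C6 and a hydrogen on C8, and the diazo unit of the other molecule, C7 double-bonded to N3 and N3 double-bonded to N9, with a positive formal charge on N3, a negative one on N9 and a methyl group on C7. So each left-hand side holds two separate molecules. Each right-hand side holds one: a five-membered ring running C7, N3, N9, C8, C6 and back to C7. One account of the bonds does for both members: C7-C6 and N9-C8 are new, two bonds the left-hand side lacks. C7-N3 drops to a single bond, C6-C8 drops to a double bond, and the formal charges on N3 and N9 are gone. The one changed group: a phenyl ring on C7 in the phenyl member, a methoxycarbonyl group on C7 in the methoxycarbonyl member, joined there through its carbonyl carbon. On the left it sits on the diazo carbon, on the right on the ring carbon C7, so on both sides it stands directly on an atom whose bonds change.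

The same structures, those optimised at B3LYP-D3(BJ)/def2-SVP, are used at both levels; right-hand side less left-hand side, taken between the separate, relaxed molecules of the two sides: that is either member's reaction energy; a difference of 1.0 kcal/mol or less is too close to call; above that, the lower reaction energy is the more negative or less positive one; the reaction energies compared are electronic ones, for the gas phase.

At B3LYP-D3(BJ)/def2-SVP, -49.7 kcal/mol is computed as the reaction energy of the phenyl member, -45.0 kcal/mol as that of the methoxycarbonyl member, so that the phenyl member lies 4.7 kcal/mol lower.

The phenyl member has a reaction energy of -55.4 kcal/mol at ωB97M-V/def2-TZVP, the methoxycarbonyl member one of -49.3 kcal/mol: a difference of 6.1 kcal/mol, and the phenyl member lies lower.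

The methoxycarbonyl member's reaction energy less the phenyl member's equals the energy of an exchange on paper, in which the methoxycarbonyl member's reaction runs forwards and the phenyl member's backwards.

Putting ωB97M-V/def2-TZVP in place of B3LYP-D3(BJ)/def2-SVP shifts the phenyl member's reaction energy by -5.7 kcal/mol and the methoxycarbonyl member's by -4.3 kcal/mol; the difference between the two changes by 1.4 kcal/mol, from +4.7 kcal/mol to +6.1 kcal/mol.

The count for this class covers 329 pairs built from 315 reactions: one reaction energy shifts by 2.5 kcal/mol and a pair's difference by 0.5 kcal/mol (median sizes); in eight pairs out of ten the difference changes by 1.6 kcal/mol at most; of 261 pairs with a lower member at B3LYP-D3(BJ)/def2-SVP, that member is still the lower at ωB97M-V/def2-TZVP in 236, the other one in 6, and the call is too close in 19; this pair is part of that count.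

On a further pair from this class, take the difference at ωB97M-V/def2-TZVP to be its value at B3LYP-D3(BJ)/def2-SVP: within 1.6 kcal/mol of that value eight times out of ten; of the 261 ranked pairs the ranking survives in 236; single reaction energies are shifted at least twice as much, 2.5 kcal/mol against 0.5 kcal/mol in the median; the 1.6 kcal/mol reflects how the differences scatter, not how accurate either level is.

Carried over unchanged, this pair's difference would be off by 1.4 kcal/mol, within the 1.6 kcal/mol allowed; the ranking is the same both times: the phenyl member lies lower at B3LYP-D3(BJ)/def2-SVP and at ωB97M-V/def2-TZVP.

How often such an estimate holds was counted on some computed cases of the class; for further cases it may hold less often.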